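Which bonds change in the step `N#Cc1cccc([C:2]2=[CH:4][C@H:1]3CC[C@@H:6]2[C:5]3=[O:8])c1>>N#Cc1cccc([C:2]2=[CH:6]CC[CH:1]=[CH:4]2)c1.[C-:5]#[O+:8]`, and what does its barrier say about a further step of the same class? The step drawn here, read from left to right, is a cheletropic loss of carbon monoxide from a cyclic ketone to a diene. Two bonds have to break, C1-C5 and C6-C5, and none forms. Both belong to C5, the carbonyl carbon of the reactant, which is double-bonded to O8. The reactant is a bridged bicyclic ketone in which C5 forms a one-atom bridge between C1 and C6. These two bridgehead carbons each bear one hydrogen and are joined by two further links: a chain of two unlabelled methylene carbons, and the pair C4 and C2, with C4 bonded to C1, C2 bonded to C6, and a double bond between C4 and C2. C4 bears one hydrogen. C2 bears a phenyl ring with a cyano group meta to the point of attachment. On the product side, C5 and O8 leave as carbon monoxide, drawn with a negative formal charge on C5 and a positive one on O8, and C5-O8 rises to a triple bond. The remaining fragment is a cyclohexadiene. In it C1-C4 rises to a double bond, C2-C6 rises to a double bond, and C4-C2 drops to a single bond. C1 and C6, the atoms that lose C5, stand at the two ends of the diene, and each is bonded to one of the two methylene carbons. The aryl group stands on C2, an inner carbon of the diene, next to C6. The level is B3LYP-D3(BJ)/def2-SVP throughout, and the kind of energy is electronic; no structure was relaxed in a solvent model: each such model acts on the gas-phase geometries as they are; the zero of every barrier is the reactant at its lowest located minimum. For this step the calculation gives a barrier of 36.4 kcal/mol in a conductor-like polarizable continuum model of acetonitrile and of 37.4 kcal/mol in the SMD (solvation model based on density) continuum model of acetonitrile; the shift with the change of model is +1.0 kcal/mol. In the class as counted, 453 steps, the same change of model shifts the barrier by +1.3 kcal/mol in the median, and by +1.0 kcal/mol to +2.1 kcal/mol in eight of ten; this step is one of the counted; it lies at the lower edge of that span. When a further step of the class is taken up, to get the barrier in the SMD model of acetonitrile, add 1.3 kcal/mol to the one in the conductor-like model of acetonitrile, plus or minus 0.8 kcal/mol, the span's greatest distance from the median; such a margin leaves each model's own error aside; the margin of this class is larger than half of its median shift (0.8 kcal/mol against 1.3 kcal/mol): in eight of ten counted steps the barrier shifts the same way, by +1.0 kcal/mol at one end and +2.1 kcal/mol at the other. With this step's own numbers the rule reads 36.4 kcal/mol plus 1.3 kcal/mol, or 37.7 kcal/mol; the barrier computed in the SMD model of acetonitrile is 37.4 kcal/mol, a distance of 0.3 kcal/mol, inside the margin; without the 1.3 kcal/mol of the rule the gap is 1.0 kcal/mol.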